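Which bonds have to be made and which broken in `[cH:6]1[cH:1][n:4][n:11][cH:8][n:9]1.CN(C)C(=O)[CH:3]=[CH2:7]>>CN(C)C(=O)[C@H:3]1[C@@H:8]2[N:11]=[N:4][C@@H:1]([CH:6]=[N:9]2)[CH2:7]1`?

As drawn, from left to right, this step is a Diels-Alder reaction of an azine with an alkene.

Two bonds have to be made, C1-C7 and C8-C3. None has to break outright: any two atoms bonded on the left are still bonded on the right, and the remaining changes are changes of bond order.

Now take the molecules in turn. On the left stands a triazine, a six-membered ring of three carbons and three nitrogens, in which N4 and N11 are neighbours and N9 lies between C8 and C6. Beside it stands an alkene with a dimethylamide group on C3, and C7 is its methylene end. C1 and C8 stand opposite each other in the ring. C1 carries one hydrogen and has N4 and C6 as ring neighbours; C8 carries one hydrogen and has N11 and N9. C7-C3 drops to a single bond. In the ring, C1-N4, N11-C8, C6-C1 and C8-N9 each drop to a single bond, while N4-N11 and C6-N9 each rise to a double bond. On the right stands one bicyclic molecule, with C1 and C8 as its bridgeheads, joined by three bridges of two atoms each: N4-N11, C6-N9 and C7-C3.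

The energies are electronic, in the gas phase; the geometries come from B3LYP-D3(BJ)/def2-SVP and stay the same at both levels; by reaction energy is meant the difference between the separate, relaxed molecules of the two sides. From B3LYP-D3(BJ)/def2-SVP to ωB97M-V/def2-TZVP this step's reaction energy goes from -16.9 kcal/mol to -20.4 kcal/mol; that is a shift of -3.5 kcal/mol. For this class (586 counted steps), the median shift is -3.8 kcal/mol, with eight of ten between -5.1 kcal/mol and -2.7 kcal/mol; this step is among those counted and lies inside that span. For a further step in this class, take 3.8 kcal/mol off the value at B3LYP-D3(BJ)/def2-SVP, and the result estimates that step's reaction energy at ωB97M-V/def2-TZVP, give or take 1.3 kcal/mol (how far that span reaches from its median); what the margin covers is the shift's spread among the counted steps, not the error of either level. On this step: -16.9 kcal/mol less 3.8 kcal/mol gives -20.7 kcal/mol; at ωB97M-V/def2-TZVP the calculation gives -20.4 kcal/mol, 0.3 kcal/mol away, inside the margin.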